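On the page the step is `C[CH:1]([OH:4])[C:6](N)=[O:3]>>C[CH:1]1[O:3][C:6]1(N)[OH:4]`. The forecaster thought of it as one rearrangement in a single motion. O4 would cross from C1 to C6, and O3 would swing down onto C1.

The drawing gives the bookkeeping. In the reactant C1 carries the methyl group and the hydroxyl group, and C6 carries the amino group and the carbonyl oxygen O3. In the product C1, O3 and C6 make up a three-membered ring, and C6 carries both the amino group and the hydroxyl group. C6-O4 and C1-O3 are the new bonds. C1-O4 breaks, and C6-O3 drops to a single bond.

The forecaster reasoned that the open-chain amide would give up a good deal on the way to that small ring, and that the product would end up high above the reactant. The forecaster concluded that the saddle point should then look much like the product. It should be late, with the ring nearly closed and O4 already bridging C1 and C6. The forecaster reasoned that the amino group on C6 and the methyl group on C1 would help somewhat. The forecaster argued that forcing these bond changes through two three-membered arrays on one shared edge would still be the costly part. The forecaster expected C1-O3 to be stretched but clearly bonding at the saddle point. C1-O4 should already be long, with O4 held mainly by its new link to C6. The forecaster judged that these two lengths would mark a late transition state.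

That is all the reasoning from the drawing, and the calculation comes next. Both ends of the path and the saddle point between them now have energies. Energies are given in electronic energy at ωB97M-V/def2-TZVP//B3LYP-D3(BJ)/def2-SVP in the gas phase, unless something else is named, and a barrier is counted from the minimum at the reactant end of the path. For the whole step the calculation has a reaction energy of 31.7 kcal/mol in electronic energy between the minima at the two ends of the path at ωB97M-V/def2-TZVP//B3LYP-D3(BJ)/def2-SVP in the gas phase. The next question is how high the pass between the two ends stands. The barrier in electronic energy above the minimum at the reactant end of the path in the gas phase, always with the saddle point and the minima on both sides as optimised at B3LYP-D3(BJ)/def2-SVP, comes to 84.1 kcal/mol at B3LYP-D3(BJ)/def2-SVP, 89.1 kcal/mol at M06-2X/def2-TZVP and 84.7 kcal/mol at ωB97M-V/def2-TZVP. On the height of the pass, the blind forecast of 68.0 kcal/mol for the barrier in electronic energy above the minimum at the reactant end of the path at ωB97M-V/def2-TZVP//B3LYP-D3(BJ)/def2-SVP in the gas phase was 16.7 kcal/mol too low.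

Now the shape of the pass. At the transition state the reacting atoms C1, C6, O3 and O4 form a ring of four atoms. This saddle point has a single imaginary frequency of 481i cm-1. Within that motion, of the stretching of the three forming and breaking bonds in the imaginary mode, C6-O4 makes up 62%. The other two bonds stand beside it: of the stretching of the three forming and breaking bonds in the imaginary mode, C1-O4 makes up 27%, and of the stretching of the three forming and breaking bonds in the imaginary mode, C1-O3 makes up 11%.

Take the bond that has to break. The reactant has a C1-O4 distance of 1.42 Å at the reactant end of the path, and the saddle point has a C1-O4 distance of 2.14 Å at the transition state. The forecast of 2.00 Å for C1-O4 was 0.14 Å too short, which counts as a hit.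

Now the bond that closes the ring. The product has a C1-O3 distance of 1.45 Å at the product end of the path, and the saddle point has a C1-O3 distance of 2.24 Å at the transition state. Turning to this ring bond, the forecast of 1.85 Å for C1-O3 was 0.39 Å too short. C1-O4 at the transition state, 2.14 Å, is shorter than C1-O3, 2.24 Å.

The remaining bond carries O4 onto C6. The product has a C6-O4 distance of 1.39 Å at the product end of the path, and the saddle point has a C6-O4 distance of 1.60 Å at the transition state. C1-O3 at the transition state, 2.24 Å, is longer than C6-O4, 1.60 Å.

Distances leave open how far each bond has come. Charges are IAO charges and bond orders are Wiberg bond orders in the IAO basis, at B3LYP-D3(BJ)/def2-SVP. The saddle point shows C6-O4 with a bond order of 0.61 at the transition state, C1-O3 with a bond order of 0.29 and C1-O4 with a bond order of 0.34. Beside these stands the carbonyl bond, with C6-O3 with a bond order of 1.33. The oxygen charges come in pairs. For the carbonyl oxygen the calculation has a charge of -0.50 e on O3 at the reactant end of the path and a charge of -0.59 e on O3 at the transition state. For the hydroxyl oxygen the pair is a charge of -0.54 e on O4 at the reactant end of the path and a charge of -0.58 e on O4 at the transition state.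

Set against the whole change from one end to the other, C6-O4 stands at 62% of its change in bond order, and C1-O3 stands at 26% of its change in bond order. C1-O4 stands at 68% of its change in bond order. Along the path C6-O4 changes before C1-O3, and along the path C1-O3 lags behind C1-O4. Along the path the bonds change in one stage. The three forming and breaking bonds have made 52% of their change in bond order on average at the transition state. That brings the look of the saddle point into view: the blind forecast that the transition state would be late does not hold: this is a central transition state.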